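`COC(=O)[c:1]1[n:11][cH:9][cH:10][n:4][n:3]1.CC[C:7](C)=[CH2:8]`

The question: which bonds change when this azine meets this alkene, and what barrier does the step have? On the azine a methyl ester group sits on C1, between N3 and N11, and on the alkene C7 carries a methyl and an ethyl group while C8 is a methylene end: `COC(=O)[c:1]1[n:11][cH:9][cH:10][n:4][n:3]1.CC[C:7](C)=[CH2:8]>>CC[C@@:7]1(C)[C@@:1]2(C(=O)OC)[N:11]=[CH:9][C@H:10]([N:4]=[N:3]2)[CH2:8]1`. As drawn, from left to right, this step is a Diels-Alder reaction of an azine with an alkene.

The azine is a six-membered ring of three carbons and three nitrogens, which runs C1, N3, N4, C10, C9, N11 and back to C1. N3 and N4 are neighbours, and N11 is the other neighbour of C1. C1 carries the ester group and no hydrogen, while C9 and C10 carry one hydrogen each. C1 and C10 stand opposite each other in the ring, so these two carbons are the ends that take up the alkene. The double bond of the alkene lies between C7, which has no hydrogen, and C8, which has two.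

Two bonds form. C1-C7 is a new bond between the ester-bearing ring carbon and the alkene carbon with the methyl and ethyl groups. C10-C8 is a new bond between the ring carbon with one hydrogen and the methylene end. C7-C8 drops to a single bond. In the ring of the azine, C1-N3, C1-N11, N4-C10 and C9-C10 each drop to a single bond, N3-N4 rises to a double bond, and N11-C9 rises to a double bond.

The product is bicyclic: C1 and C10 are its bridgeheads, joined by three bridges of two atoms each, namely N3 and N4, N11 and C9, and C7 and C8. C1 now bears the ester group, N3, N11 and C7; C10 bears its hydrogen, N4, C9 and C8.

Counted from the separated molecules; in this class two molecules meet at the saddle point; all at B3LYP-D3(BJ)/def2-SVP, geometries and harmonic frequencies too, as ideal gases at 298.15 K and 1 atm each. From electronic to Gibbs free energy a barrier adds three changes: zero-point energy, thermal enthalpy, and entropy times minus the temperature. This reaction's barrier: 12.0 kcal/mol in electronic energy, 28.0 kcal/mol in free energy; the correction is +16.0 kcal/mol. Two molecules become one unit at the saddle point, so free motion turns into vibration: the entropy term alone comes to +15.2 kcal/mol. 223 reactions of the class are counted: their median correction is +16.0 kcal/mol, and four of five run from +15.1 kcal/mol to +17.0 kcal/mol; here it lies inside that range. What to try on a further reaction of the class: add 16.0 kcal/mol, allow a margin of 1.0 kcal/mol; at least four cases in five stayed inside that. Here: 28.0 kcal/mol by the sum, 28.0 kcal/mol by the calculation: 0.0 kcal/mol apart, inside the margin.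

How often such an estimate holds was counted on some computed cases of the class; for further cases it may hold less often.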